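How does this ring system come apart when it gives up its alkyne, and how high is the climb?

Start with the groups as drawn in `CCC(=O)[C:6]1=[C:2](C(=O)OC)[C@H:4]2O[C@@H:1]1[CH:9]=[CH:3]2>>CCC(=O)[C:6]#[C:2]C(=O)OC.o1[cH:4][cH:3][cH:9][cH:1]1`. C6 carries the ketone group with its ethyl chain, C2 carries the methyl ester, and a double bond joins C6 and C2. C1 and C4 are the bridgehead carbons. An oxygen links them, C1 is bonded to C6 and C9, C4 is bonded to C2 and C3, and a double bond joins C9 and C3.

As drawn, from left to right, this step is a retro-Diels-Alder loss of an alkyne from a 7-oxanorbornadiene to a furan.

The bonds that break are C4-C2 and C1-C6. A furan ring keeps C1, C9, C3, C4 and the oxygen, while C6 and C2 leave as the alkyne with the ketone and the ester still attached.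

From these structures the forecaster reasoned that the forming furan ring would pull the barrier down. The forecaster argued that the ketone on C6 and the ester on C2 should make the reverse step cost somewhat more. The forecaster judged the barrier by weighing these two effects. The ketone should be the stronger acceptor of the two groups. The forecaster reasoned that C4-C2 would be the tighter bond, so C1-C6 should change before C4-C2. The forecaster pictured a single stage with no intermediate, and it expected a central transition state.

Now to the calculation. Unless something else is named, an energy here is an electronic energy at B3LYP-D3(BJ)/def2-SVP in the gas phase, and a barrier is counted from the minimum at the reactant end of the path. The bond orders are of Wiberg's kind, in the IAO basis.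

Take C4-C2 and C1-C6 in the calculation: at 26% of the stretch of the path in which the bonds change the electronic energy at B3LYP-D3(BJ)/def2-SVP in the gas phase is 26.4 kcal/mol above the minimum at the reactant end of the path, with C4-C2 at 1.67 Å (bond order 0.81), C1-C6 at 2.10 Å (0.57).

Where does the transition state lie? The transition state lies at 49% of the stretch of the path in which the bonds change. The blind forecast that the transition state would be central does not hold: judged by how far the bond changes have come, the transition state is late.

How high does the path go? The calculation gives a 33.6 kcal/mol barrier in electronic energy above the minimum at the reactant end of the path at B3LYP-D3(BJ)/def2-SVP in the gas phase. Beside it stands a 39.9 kcal/mol barrier in electronic energy above the minimum at the reactant end of the path at ωB97M-V/def2-TZVP//B3LYP-D3(BJ)/def2-SVP in the gas phase. The blind forecast of 29.0 kcal/mol for the barrier in electronic energy above the minimum at the reactant end of the path at B3LYP-D3(BJ)/def2-SVP in the gas phase was 4.6 kcal/mol too low.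

Do C1-C6 and C4-C2 change together or one after the other? C1-C6 reaches half of its change at 32% of the stretch of the path in which the bonds change, and C4-C2 reaches half of its change at 48% of that stretch. At the transition state, C1-C6 is further along than C4-C2. The blind forecast that C1-C6 would change before C4-C2 along the path has the numbers leaning for it: they put C1-C6 ahead, though not by enough on every measure for a firm call.

Now the shape of the path: the forecast that the path would run in one stage holds: along the path the bonds change in one stage.

Look at C4-C2 and C1-C6 once more: at 99% of the stretch of the path in which the bonds change the electronic energy at B3LYP-D3(BJ)/def2-SVP in the gas phase is 23.4 kcal/mol above the minimum at the reactant end of the path, with C4-C2 at 2.66 Å (bond order 0.06), C1-C6 at 2.81 Å (0.04).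

The point at 99% of that stretch is not the path's end: its energy stands 7.9 kcal/mol above the minimum at the product end of the path. The step has a reaction energy of 15.5 kcal/mol in electronic energy between the minima at the two ends of the path at B3LYP-D3(BJ)/def2-SVP in the gas phase.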